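What can be trusted before any calculation? Only the drawing, so begin there. In `C=CC[N:4]=[N+:1]=[N-:5]` the allyl group sits on N4, N1 stands between the other two nitrogens, and N5 is the terminal atom, with no substituent. In `N#C[C:3](C#N)=[CH2:7]` both cyano groups sit on C3, while C7 is a methylene end, joined to C3 by the double bond. One azide end carries a substituent and the other carries none; one alkene carbon carries two substituents and the other carries none. The azide brings three nitrogens in a row, the alkene brings two carbons, and the two ends of the nitrogen row take the new partners. The double bond of the allyl group has no part in either drawn reaction.

Two pairings are open, and the drawing alone settles neither. One is the path named substituted carbon at substituted nitrogen: `C=CC[N:4]=[N+:1]=[N-:5].N#C[C:3](C#N)=[CH2:7]>>C=CC[N:4]1[N:1]=[N:5][CH2:7][C:3]1(C#N)C#N`. Here N4-C3 and N5-C7 form, and the product is `C=CCN1N=NCC1(C#N)C#N`. The other is the path named substituted carbon at terminal nitrogen: `C=CC[N:4]=[N+:1]=[N-:5].N#C[C:3](C#N)=[CH2:7]>>C=CC[N:4]1[N:1]=[N:5][C:3](C#N)(C#N)[CH2:7]1`. Here N4-C7 and N5-C3 form, and the product is `C=CC[N:4]1[CH2:7][C:3](C#N)(C#N)[N:5]=[N:1]1`. Both products hold a five-membered ring, built from the three nitrogens and the two alkene carbons, and C3-C7 drops to a single bond in each, as does N1-N4.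

What has to be known? How long are the forming bonds at each transition state? How high is each barrier, and how wide is the gap between the two?

Take the pairing of C3 with N4. Its transition state shows 2.22 Å for N4-C3 and 1.91 Å for N5-C7 at the transition state of the substituted carbon at substituted nitrogen path. The pairing of C7 with N4 has 1.90 Å for N4-C7 and 2.49 Å for N5-C3 at the transition state of the substituted carbon at terminal nitrogen path.

At what energy do these structures stand? Any height needs its terms stated: the setting, unless another is named: electronic energy, ωB97M-V/def2-TZVP//B3LYP-D3(BJ)/def2-SVP, the gas phase, with a barrier measured from the separated molecules. Now the two barriers, side by side. Going from the substituted carbon at substituted nitrogen path to the substituted carbon at terminal nitrogen path lowers the barrier in electronic energy above the separated molecules at ωB97M-V/def2-TZVP//B3LYP-D3(BJ)/def2-SVP in the gas phase by 6.2 kcal/mol, from 18.4 kcal/mol to 12.2 kcal/mol. What does the calculation make of the pair? The substituted carbon at terminal nitrogen path is favoured over the substituted carbon at substituted nitrogen path, of the paths computed.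

Are the two products also apart in energy? In the calculation, the reaction energy in electronic energy between the separate, relaxed molecules of the two sides at ωB97M-V/def2-TZVP//B3LYP-D3(BJ)/def2-SVP in the gas phase on the substituted carbon at terminal nitrogen path, -23.2 kcal/mol, is higher than that on the substituted carbon at substituted nitrogen path, -24.7 kcal/mol.

What sets the transition states apart? Progress needs a measure, and here bond orders are Wiberg bond orders in the IAO basis, at B3LYP-D3(BJ)/def2-SVP. Measured that way, the mean share of their change in bond order that the two forming bonds have made at the transition state of the substituted carbon at substituted nitrogen path, 39%, and that at the transition state of the substituted carbon at terminal nitrogen path, 35%, are about the same. Where do the two saddle points stand along their paths? The transition state is early in both paths.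

Within each path, which new bond has come further? At the transition state of the substituted carbon at substituted nitrogen path, N5-C7 is further along than N4-C3. On the other path, N4-C7 is further along than N5-C3 at the transition state of the substituted carbon at terminal nitrogen path. How evenly do the two bonds of a path move? The synchronicity at the transition state of the substituted carbon at substituted nitrogen path, 0.72, is larger than that at the transition state of the substituted carbon at terminal nitrogen path, 0.63.

One check remains: how does the pair of barriers look with the energies of the geometry optimisation? The barrier in electronic energy above the separated molecules at B3LYP-D3(BJ)/def2-SVP in the gas phase on the substituted carbon at terminal nitrogen path, 6.6 kcal/mol, is lower than that on the substituted carbon at substituted nitrogen path, 11.5 kcal/mol.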